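Trust only what is drawn, and test the rest. At the reactant end of the path stand two molecules, with every bond as the left side of this reaction shows it: `c1ccc([CH:3]=[N+:7]=[N-:6])cc1.c1coc(C[C:5]#[CH:2])n1>>c1ccc([C@H:3]2[N:7]=[N:6][C:5](Cc3ncco3)=[CH:2]2)cc1`. As drawn, from left to right, this step is a 1,3-dipolar cycloaddition of a diazo compound to an alkyne.

Read the left side atom by atom. In the diazo compound, C3 carries a phenyl ring and one hydrogen and is joined to N7, and N7 is joined to the terminal N6; the formal plus charge sits on N7, the formal minus charge on N6. In the alkyne, C2 is the terminal carbon and bears one hydrogen. C5 is its triply bonded neighbour, and a methylene group links C5 to the ring carbon between the oxygen and the nitrogen of an oxazole ring.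

Now the right side. The labels pair the ends: C3 meets C2, and N6 meets C5. Two bonds form, C3-C2 and N6-C5, and the product is a ring of five atoms, running C3, N7, N6, C5, C2. C3-N7 drops to a single bond. C2-C5 is drawn triple on the left and double on the right. The phenyl ring stays on C3, and the methylene group stays on C5.

A drawing gives no energies and no distances. A sceptic wants the terms of the calculation at once. The level is B3LYP-D3(BJ)/def2-SVP in the gas phase, the energies are given in electronic energy and a barrier is counted from the complex of the two partners, unless something else is named. Likewise, by bond order is meant the Wiberg bond order in the IAO basis, by charge the IAO charge.

How far apart are C3 and C2 on the climb, and N6 and C5? In the calculation, the point at 25% of the stretch of the path in which the bonds change has an electronic energy at B3LYP-D3(BJ)/def2-SVP in the gas phase of 18.7 kcal/mol above the complex of the two partners, with 2.31 Å for C3-C2 (bond order 0.22), 2.37 Å for N6-C5 (0.18).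

Where does the transition state lie? Along the computed path, 31% of the stretch of the path in which the bonds change lies before the transition state.

How high does it stand? The calculation gives a 19.3 kcal/mol barrier above the complex of the two partners, in electronic energy at B3LYP-D3(BJ)/def2-SVP in the gas phase. Beside it stands a 20.5 kcal/mol barrier above the complex of the two partners, in electronic energy at ωB97M-V/def2-TZVP//B3LYP-D3(BJ)/def2-SVP in the gas phase.

Is this transition state early or late, and by what measure? Early or late is judged here by the bond orders: on average the two forming bonds have come 26% of their way at the transition state (early under 40%, late over 60%), which makes it early; the place on the way, in per cent of the stretch, is a second measure. The path has a single stage.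

The bonds to test remain C3-C2 and N6-C5. What lengths do they show on the descent from the transition state, and what bond orders? In the computed path, the point at 75% of the stretch of the path in which the bonds change has an electronic energy at B3LYP-D3(BJ)/def2-SVP in the gas phase of 11.0 kcal/mol below the complex of the two partners, with 1.70 Å for C3-C2 (bond order 0.88), 1.87 Å for N6-C5 (0.76). From the point at 75% of that stretch the energy has 32.8 kcal/mol yet to fall to the minimum at the product end of the path. The calculation finds a reaction energy that comes to -43.8 kcal/mol between the minima at the two ends of the path, in electronic energy at B3LYP-D3(BJ)/def2-SVP in the gas phase.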